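Start with what is drawn. In `[H]/N=[C:3](/N(C)O)[OH:2]` the carbon C3 carries three things: the hydroxyl oxygen O2, an imine nitrogen with its hydrogen, and a second nitrogen that bears a methyl group and a hydroxyl group. In `O=[C:4]=[CH2:8]` the central carbon C4 holds a doubly bound oxygen and is joined by a double bond to the methylene carbon C8. So you have a ketene on one side, and on the other a carbon with two nitrogens and an oxygen on it. Now read the whole reaction: `O=[C:4]=[CH2:8].[H]/N=[C:3](/N(C)O)[OH:2]>>[H]/N=[C:3](/N(C)O)[CH2:8][C:4](=O)[OH:2]`.

What has changed across the arrow? Two bonds form, C8-C3 and C4-O2, and one breaks, C3-O2. C8-C4 drops to a single bond. O2 has moved from C3 to C4, and C8 now stands on C3, so the hydroxyl group on C3 has become a carboxylic acid group on a new methylene. The imine and the nitrogen with its methyl group stay on C3 and are simply carried along. At the transition state the reacting atoms form a ring of four atoms: C3, O2, C4 and C8.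

What would you make of this with no calculation at hand? Here is what a forecaster reasoned from the structures. The forecaster pictured C4 as the electrophilic centre of the ketene and O2 as the natural nucleophile. It reasoned that O2 should reach toward C4 at the outset, pushing electron density onto the ketene oxygen and C8. Only once that new bond was well developed would C8 have enough charge to attack C3. The forecaster expected C3-O2 to give way last, on the mistaken premise that two donor nitrogens on C3 should strengthen it (only the nitrogen with the methyl group is a π donor, and its donation competes with that of O2). So C4-O2 should change earlier than C3-O2. The forecaster pictured a path in two stages through a single saddle point, with a zwitterion-like region where the new carbon-oxygen bond would be largely made. The forecaster judged the four-centre arrangement electronically mismatched and expected the transition state to lie late, with the cleavage of C3-O2 and the formation of C8-C3 concentrated near the product side. The forecaster inferred the height of the barrier from the cost of breaking a carbon-oxygen bond, which on the same mistaken premise it took to be stabilised by two nitrogens, in a tight four-centre geometry.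

You can now test each of these ideas against the path. To follow it you need two conventions. Energies are given in electronic energy at B3LYP-D3(BJ)/def2-SVP in the gas phase, unless something else is named, and a barrier is counted from the complex of the two partners. Also, by bond order is meant the Wiberg bond order in the IAO basis.

Keep your eye on C8-C3, C4-O2 and C3-O2 wherever you stop along the way. Here is your stop on the climb. At 25% of the stretch of the path in which the bonds change the electronic energy at B3LYP-D3(BJ)/def2-SVP in the gas phase is 47.3 kcal/mol above the complex of the two partners, with C8-C3 at 1.88 Å (bond order 0.43), C4-O2 at 2.32 Å (0.05), C3-O2 at 1.45 Å (0.88). So the forecast that C4-O2 would be well developed before C8 attacked C3 does not hold.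

Next question: where does the transition state lie? The transition state comes at 45% of the stretch of the path in which the bonds change. As for its place on the path, the blind forecast that the transition state would be late does not hold: judged by how far the bond changes have come, the transition state is central.

And how high is that saddle point? The calculation gives a barrier of 56.4 kcal/mol in electronic energy above the complex of the two partners at B3LYP-D3(BJ)/def2-SVP in the gas phase. Beside it stands a barrier of 53.8 kcal/mol in electronic energy above the complex of the two partners at ωB97M-V/def2-TZVP//B3LYP-D3(BJ)/def2-SVP in the gas phase. The blind forecast of 45.0 kcal/mol for the barrier in electronic energy above the complex of the two partners at B3LYP-D3(BJ)/def2-SVP in the gas phase lies 11.4 kcal/mol under the calculated value.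

Now go past the saddle point and look at O2 again. Which carbon holds it now, C3 or C4? At 75% of the stretch of the path in which the bonds change the electronic energy at B3LYP-D3(BJ)/def2-SVP in the gas phase is 21.3 kcal/mol above the complex of the two partners, with C8-C3 at 1.56 Å (bond order 0.93), C4-O2 at 1.69 Å (0.69), C3-O2 at 2.00 Å (0.15). Mind you, the point at 75% of that stretch is not the path's end: its energy stands 51.4 kcal/mol above the minimum at the product end of the path. The calculation gives a reaction energy in electronic energy between the minima at the two ends of the path at B3LYP-D3(BJ)/def2-SVP in the gas phase that comes to -30.1 kcal/mol.

One question is left: do the bonds change together or one after the other? Along the path C8-C3 changes before C3-O2, and along the path C4-O2 lags behind C8-C3. For the two bonds at O2, the blind forecast that C4-O2 would change before C3-O2 along the path has the numbers leaning against it: they put C3-O2 ahead, though not by enough on every measure for a firm call. The forecast that the path would run in two stages does not hold: along the path the bonds change in one stage.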